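`CCC/[C:7](C)=[S+:2]/[O-:8].CC(C)[C:3]#[CH:4]`

C7 carries a propyl group and a methyl group and is doubly bonded to S2, and S2 carries O8. In the alkyne, C3 bears the group that varies, while the terminal C4 bears only a hydrogen. The varied group therefore stands directly on a reacting atom, and everything else stays the same from member to member. The sulfine is `CCC/C(C)=[S+]/[O-]` throughout. For the isopropyl member the whole change is `CCC/[C:7](C)=[S+:2]/[O-:8].CC(C)[C:3]#[CH:4]>>CCC[C@@:7]1(C)[S:2][O:8][CH:4]=[C:3]1C(C)C`.

What do all five members share? Two bonds form, C7-C3 and O8-C4. C7-S2 drops to a single bond, and C3-C4 drops from a triple to a double bond. At the transition state the reacting atoms form a ring of five atoms: C7, S2, O8, C4 and C3.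

What differs on C3? The isopropyl member, with the alkyne `[CH:4]#[C:3]C(C)C`, joins C3 to a saturated carbon. The other four join it to a ring carbon. Two of those rings have six atoms: in the 2-pyridyl member, `C#Cc1ccccn1`, the attached carbon has the ring nitrogen as a neighbour, and in the 3-pyridyl member, `C#Cc1cccnc1`, one carbon stands between them. The other two rings have five atoms: in the oxazol-2-yl member, `C#Cc1ncco1`, the attached carbon lies between the ring nitrogen and the ring oxygen, and in the 2-furyl member, `C#Cc1ccco1`, it has the ring oxygen as its one heteroatom neighbour.

What might these groups do to the barrier? The forecaster reasoned that the sulfine would be an electron-rich dipole and that the alkyne would accept electrons. It argued that electron-poor conjugating groups would help most. The forecaster expected that the oxazol-2-yl group would be the strongest acceptor and would give the lowest barrier. The forecaster thought that the 2-pyridyl group would come next. The forecaster expected that the 3-pyridyl group would follow because its nitrogen would lie out of direct conjugation with C3. The forecaster judged that the electron-rich 2-furyl group would assist through delocalization alone and would stand above both pyridyl members. The forecaster expected that the isopropyl group would give the highest barrier because it would offer no conjugation.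

How high are the barriers? In what comes now, energies are given in electronic energy at ωB97M-V/def2-TZVP//B3LYP-D3(BJ)/def2-SVP in the gas phase, unless something else is named, and a barrier is counted from the separated molecules. The blind forecast that the barriers would rise in the order the oxazol-2-yl member, the 2-pyridyl member, the 3-pyridyl member, the 2-furyl member and the isopropyl member holds as far as the calculation tells them apart: in rising order of the barrier in electronic energy above the separated molecules at ωB97M-V/def2-TZVP//B3LYP-D3(BJ)/def2-SVP in the gas phase: the oxazol-2-yl member, 19.7 kcal/mol; the 2-pyridyl member, 20.8 kcal/mol; the 2-furyl member, 23.6 kcal/mol, and the 3-pyridyl member, 23.8 kcal/mol, about the same; the isopropyl member, 26.1 kcal/mol. The calculation finds a range of 6.4 kcal/mol between the lowest and the highest value of the barrier in electronic energy above the separated molecules at ωB97M-V/def2-TZVP//B3LYP-D3(BJ)/def2-SVP in the gas phase in the series.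

Now the reaction energies. In rising order of the reaction energy in electronic energy between the separate, relaxed molecules of the two sides at ωB97M-V/def2-TZVP//B3LYP-D3(BJ)/def2-SVP in the gas phase: the oxazol-2-yl member, -55.1 kcal/mol; the 2-pyridyl member, -50.8 kcal/mol; the 2-furyl member, -49.7 kcal/mol; the 3-pyridyl member, -46.4 kcal/mol; the isopropyl member, -45.3 kcal/mol. Does the reaction energy go along with the barrier here? Among the five members, in every pair that differs in both, the lower barrier in electronic energy above the separated molecules at ωB97M-V/def2-TZVP//B3LYP-D3(BJ)/def2-SVP in the gas phase goes with the lower reaction energy between the separate, relaxed molecules of the two sides.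

Next comes the distance O8-C4 at the transition state. In rising order of the length of O8-C4 at the transition state: the 2-pyridyl member, 1.90 Å, and the 3-pyridyl member, 1.90 Å, and the oxazol-2-yl member, 1.91 Å, about the same; the 2-furyl member, 1.95 Å; the isopropyl member, 2.05 Å. And does that distance go along with the barrier? Among the five members, in every pair that differs in both, the lower barrier in electronic energy above the separated molecules at ωB97M-V/def2-TZVP//B3LYP-D3(BJ)/def2-SVP in the gas phase goes with the shorter O8-C4 distance at the transition state; in three further pairs the barrier differs though that distance does not.

Then the bond orders of C7-C3 and O8-C4 at the transition state. Here, by bond order is meant the Wiberg bond order in the IAO basis, at B3LYP-D3(BJ)/def2-SVP. In rising order of the share of its change in bond order that C7-C3 has made at the transition state: the 2-pyridyl member, 24%, and the oxazol-2-yl member, 24%, and the 3-pyridyl member, 25%, and the 2-furyl member, 26%, about the same; the isopropyl member, 32%. Turning to the isopropyl member, on average the two forming bonds stand at 32% of their change in bond order at the transition state of the isopropyl member, and at the transition state of the isopropyl member, C7-C3 and O8-C4 are about equally far along. For the 2-pyridyl member, on average the two forming bonds stand at 31% of their change in bond order at the transition state of the 2-pyridyl member. The transition state is early in all five members.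

How evenly do the two new bonds change? The calculation gives a synchronicity of 0.99 at the transition state of the isopropyl member and a synchronicity of 0.77 at the transition state of the 2-pyridyl member. The remaining members have a synchronicity of 0.78 at the transition state of the 3-pyridyl member, a synchronicity of 0.79 at the transition state of the oxazol-2-yl member and a synchronicity of 0.83 at the transition state of the 2-furyl member.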